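`CC1OC(=O)[N+:8](C)=[C-:3]1.[CH4:5]`

Next to the reacting carbon C3 stands N8, which carries a methyl group, in the reaction `CC1OC(=O)[N+:8](C)=[C-:3]1.[CH4:5]>>CC1OC(=O)[N:8](C)[CH:3]1[CH3:5]`. The steps of one class all share one pattern of changing bonds between the same elements; in this step a carbon-carbon bond forms, a carbon-hydrogen bond forms, a carbon-hydrogen bond breaks and a carbon-nitrogen double bond becomes a single bond; the members are steps that start from two molecules, taken from a public data set and computed anew. The sorting looks at the changing bonds and at which of them share an atom, at nothing beyond in the molecules; the members hold up to 10 non-hydrogen atoms. The ring molecule `CC1[C-:3]=[N+:8](C)C(=O)O1` has five ring atoms: three carbons, N8 and one oxygen. C3 is drawn with a formal negative charge and N8 with a formal positive charge, and a double bond joins the two. C3 carries no hydrogen; its other ring neighbour is a carbon bearing a methyl group and a hydrogen, and that carbon is bonded to the ring oxygen. On its other side N8 is bonded to a carbonyl carbon, which is linked to the same oxygen. The second molecule, `[CH4:5]`, is methane: C5 carries H5 and three further hydrogens. In the step C5-H5 breaks, C3-H5 forms, C3-C5 forms and C3-N8 drops to a single bond, with C3 receiving both H5 and C5. Three of the four named atoms, C3, H5 and C5, form a ring at the saddle point, and N8 lies outside it. The product `CC1OC(=O)[N:8](C)[CH:3]1[CH3:5]` carries no formal charges: C3 now bears the former H5 and the new methyl group of C5, and N8 has three single bonds. Both barriers count from the separated molecules, at B3LYP-D3(BJ)/def2-SVP, with geometries and harmonic frequencies of that level, as ideal gases at 298.15 K and 1 atm each; in this class two molecules meet at the saddle point. A free energy of activation holds more than the electronic barrier: the changes in zero-point energy and thermal enthalpy, and the entropy change times minus the temperature. +9.1 kcal/mol: that is the correction of this step, whose barrier is 26.7 kcal/mol in electronic energy and 35.8 kcal/mol in free energy. Two molecules become one unit at the saddle point, so free motion turns into vibration: the entropy term alone comes to +10.0 kcal/mol. Counted over 38 of the class's steps, the correction has a median of +9.3 kcal/mol; the middle four fifths reach from +7.8 kcal/mol to +10.6 kcal/mol; the step told here lies inside that range. An estimate for a further step of the class: its electronic barrier and 9.3 kcal/mol on top, give or take 1.5 kcal/mol; at least four counted steps in five bear that out. Tried on this step: 26.7 kcal/mol and 9.3 kcal/mol add up to 36.0 kcal/mol; the calculation gives 35.8 kcal/mol: 0.2 kcal/mol off, inside the margin. B3LYP-D3(BJ)/def2-SVP puts this step's electronic barrier too low: on the same geometries ωB97M-V/def2-TZVP gives 35.5 kcal/mol.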